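Start with what sits on the reacting atoms, as drawn: `N#Cc1cccc(-c2ccccc2[C:6]2=[CH:1][C:3](=[O:2])[C:8](=[O:4])[O:10]2)c1>>N#Cc1cccc(-c2ccccc2[C:6]([CH:1]=[C:3]=[O:2])=[O:10])c1.[C-:8]#[O+:4]`.

As drawn, from left to right, this step is a loss of carbon monoxide from a furan-2,3-dione to an alpha-oxoketene.

The left side is a five-membered ring with carbonyl groups on two neighbouring ring carbons. Going round it: C6, C1, C3, C8, O10, back to C6. C6 carries the aryl group, a benzene ring joined to C6 through one carbon. The carbon next to that one bears a second benzene ring, and its cyano group stands meta to the link between the two benzene rings. C6 is also bonded to the ring oxygen O10 and double-bonded to C1, so it is an alkene carbon with both an aryl group and an oxygen on it. C1 bears the one hydrogen of the ring. C3 is a ketone carbon: O2 is its oxygen, and it is bonded to C1 on one side and C8 on the other. C8 has O4 as its carbonyl oxygen and is bonded to O10, so it is the carbonyl carbon of a ring ester. It bears no hydrogen.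

The right side holds two molecules. Two bonds break, both at C8: O10-C8 and C8-C3. That opens the ring and releases C8 with O4 as carbon monoxide, drawn with the negative charge on C8 and the positive charge on O4, and C8-O4 rises to a triple bond. O10 stays on C6, and O10-C6 rises to a double bond, which makes C6 a ketone carbon bearing the aryl group. C1-C6 drops to a single bond and C3-C1 rises to a double bond, which gives a ketene unit running through C1, C3 and O2. C3-O2 is drawn double on both sides.

In this class one molecule passes through the saddle point; level, geometries and harmonic frequencies: B3LYP-D3(BJ)/def2-SVP; an ideal gas, 298.15 K, 1 atm; barriers count from the reactant at its lowest located minimum.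

From electronic to Gibbs free energy a barrier adds three changes: zero-point energy, thermal enthalpy, and entropy times minus the temperature.

In electronic energy 28.6 kcal/mol, in free energy 24.6 kcal/mol: this reaction's correction comes to -4.0 kcal/mol.

One molecule keeps its translation and nearly all its rotation: the entropy term alone comes to -1.8 kcal/mol.

313 reactions of the class are counted: their median correction is -4.0 kcal/mol, and four of five run from -4.5 kcal/mol to -3.2 kcal/mol; here it lies inside that range.

Among these reactions a correction of -4.0 kcal/mol brought the electronic barrier to the one in free energy, within a margin of 0.8 kcal/mol, in at least four cases in five.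

Here: 24.6 kcal/mol with the median correction, 24.6 kcal/mol by the calculation: 0.0 kcal/mol apart, inside the margin.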